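`CO[C:8](=[O:1])[N-:9][N+:2]#[C:4]c1ccc(C(F)(F)F)cc1`

Start with the bonds that have to be made and broken, C4-O1 above all, and read them off the reaction as drawn: `CO[C:8](=[O:1])[N-:9][N+:2]#[C:4]c1ccc(C(F)(F)F)cc1>>CO[c:8]1[o:1][c:4](-c2ccc(C(F)(F)F)cc2)[n:2][n:9]1`. As drawn, from left to right, this step is a ring closure of an N-acyl nitrile imine to a 1,3,4-oxadiazole. The ring closes through the carbonyl oxygen of the alkoxycarbonyl group on nitrogen, not through that group's alkoxy oxygen. What do you have on the left? You have an open chain with formal charges on two neighbouring nitrogens: N9 carries the minus and N2 the plus. N9 is bonded to C8 and to N2, and N2 is joined to C4 by a triple bond. C8 is a carbonyl carbon, double-bonded to O1 and carrying a methoxy group. C4 carries a phenyl ring, and that ring has a trifluoromethyl group para to the bond to C4. What do you have on the right? You have a neutral molecule built round a five-membered ring. Its ring atoms, in order, are C8, O1, C4, N2 and N9. Which bond is new? C4-O1 forms, joining two atoms that have no bond between them on the left. Which bond is gone? None is: no bonded pair of atoms comes apart. Now write the ring with alternating single and double bonds, and you can read off how the drawn bond orders differ. C8-O1 drops to a single bond. N9-C8 rises to a double bond. C4-N2, a triple bond on the left, stands as a double bond on the right. The energies are electronic, in the gas phase; a reaction energy is the difference between the reactant and the product, each at its lowest located minimum; both levels are run on one set of geometries, from B3LYP-D3(BJ)/def2-SVP. The reaction energy of this step is -24.8 kcal/mol at B3LYP-D3(BJ)/def2-SVP, -23.9 kcal/mol at B3LYP-D3(BJ)/def2-TZVP; that is a shift of +0.9 kcal/mol. Within the class, over 134 counted steps, the median shift is +0.9 kcal/mol and eight of ten fall between +0.1 kcal/mol and +1.4 kcal/mol; this step is among those counted and lies inside that span. As to a further step of the class, the class's rule gives that step's reaction energy at B3LYP-D3(BJ)/def2-TZVP as the one at B3LYP-D3(BJ)/def2-SVP plus 0.9 kcal/mol, with a margin of 0.8 kcal/mol, that span's farthest reach from its median; the margin tells how well the one level can stand in for the other in this class, not how accurate either is. Worked on this step, -24.8 kcal/mol plus 0.9 kcal/mol makes -23.9 kcal/mol: the value at B3LYP-D3(BJ)/def2-TZVP, to the tenth. With the geometries unchanged, a better level, ωB97M-V/def2-TZVP, gives this step a reaction energy of -34.9 kcal/mol.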